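`C/[N:7]=[CH:2]/[O:5][CH:8]=O>>C[N:7]([CH:2]=[O:5])[CH:8]=O`

`C/[N:7]=[CH:2]/[O:5][C:8](=O)c1c(F)c(F)c(F)c(F)c1F>>C[N:7]([CH:2]=[O:5])[C:8](=O)c1c(F)c(F)c(F)c(F)c1F`

As drawn, from left to right, either reaction is a Mumm rearrangement.

What stays the same in both reactions is the reacting core. In the hydrogen member and in the pentafluorophenyl member alike, a methyl group stands on N7, N7 is doubly bonded to C2, and C2 carries one hydrogen and a single bond to O5. O5 is joined by a single bond to C8, the carbon of an acyl group with its own doubly bonded oxygen. N7 and C8 are thus linked through C2 and O5 in each starting molecule.

The bond changes are common to both members: N7-C8 forms and O5-C8 breaks, so the acyl group passes from O5 to N7. In the same step, C2-O5 rises to a double bond and C2-N7 drops to a single bond.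

The one group that is changed stands on C8, an atom at which one bond forms and another breaks. In the hydrogen member, C8 carries a hydrogen atom, which makes the acyl group a formyl group. In the pentafluorophenyl member, C8 carries a pentafluorophenyl group through a carbon-carbon bond. This group is a benzene ring with fluorine on each of the five ring carbons that are free of the acyl group.

Each product is an imide, with N7 bonded to its methyl group, C2 and C8, and with O5 as the doubly bonded oxygen of C2. The hydrogen member's product has two formyl groups on N7; the pentafluorophenyl member's has one formyl group and one pentafluorobenzoyl group.

Which barrier is the lower is said only for gaps over 1.0 kcal/mol; the zero of both barriers is the reactant at its lowest located minimum; no structure is optimised anew for the other kind of energy: geometries and harmonic frequencies are those of B3LYP-D3(BJ)/def2-SVP; the level and the medium stay the same throughout: B3LYP-D3(BJ)/def2-SVP, in the gas phase; for the free energies every molecule counts as an ideal gas at 1 atm and 298.15 K.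

In electronic energy the calculation gives 22.8 kcal/mol for the hydrogen member and 21.0 kcal/mol for the pentafluorophenyl member, a gap of 1.8 kcal/mol with the pentafluorophenyl member as the lower.

The barriers in free energy are 22.7 kcal/mol for the hydrogen member and 20.7 kcal/mol for the pentafluorophenyl member; between the two lies a gap of 2.0 kcal/mol, the pentafluorophenyl member being the lower.

With the change of the kind of energy the hydrogen member's barrier moves by -0.1 kcal/mol and the pentafluorophenyl member's by -0.3 kcal/mol; the gap between the two, counted as the pentafluorophenyl member's barrier less the hydrogen member's, changes from -1.8 kcal/mol to -2.0 kcal/mol, by 0.2 kcal/mol.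

Over 141 counted pairs, made of 117 reactions of this class, by size, the median move is 0.3 kcal/mol for a barrier and 0.3 kcal/mol for a gap, and eight gaps of ten move by 0.6 kcal/mol or less; the order that is called in electronic energy, in 74 pairs, stands in free energy in 69, is turned round in none and is too close to call in 5; this pair is one of those counted.

If a further pair of this class is in question, take the gap in electronic energy as the estimate of the gap in free energy, usually to within 0.6 kcal/mol; the barriers themselves move no further in this class: 0.3 kcal/mol in the median against 0.3 kcal/mol; these numbers leave aside how near the harmonic treatment comes to the truth.

Here the gap moves by 0.2 kcal/mol, which is within the allowance of 0.6 kcal/mol; the order of the two holds, with the pentafluorophenyl member the lower in electronic energy as in free energy.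

How often such an estimate holds was counted on some computed cases of the class; for further cases it may hold less often.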